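The ethyl member starts from `CC[C@H:3]1[CH:2]=[C:4](C(F)(F)F)[O:9]1`, the cyclopropyl member from `FC(F)(F)[C:4]1=[CH:2][C@@H:3](C2CC2)[O:9]1`. Each molecule is a four-membered ring of one oxygen and three carbons, with a double bond in the ring. O9 is bonded to C3 and C4, and C2 lies between C3 and C4. On C4 sits the trifluoromethyl group, and C2 carries a hydrogen. C3 carries a hydrogen and the group that varies: an open chain of two carbons in one molecule, a three-membered carbon ring joined through one of its carbons in the other. Everything else in the two molecules is alike.

What happens to this ring? The ethyl member reacts as `CC[C@H:3]1[CH:2]=[C:4](C(F)(F)F)[O:9]1>>CC/[CH:3]=[CH:2]/[C:4](C(F)(F)F)=[O:9]`, the cyclopropyl member as `FC(F)(F)[C:4]1=[CH:2][C@@H:3](C2CC2)[O:9]1>>FC(F)(F)[C:4](/[CH:2]=[CH:3]/C1CC1)=[O:9]`. O9-C3 breaks and the ring opens to a chain. O9-C4 rises to a double bond, C2-C3 rises to a double bond, and C4-C2 drops to a single bond. The group that varies therefore stands directly on an atom that loses a bond, and C2, next to it, belongs to a bond that gains double-bond character.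

Three questions are open. How high is the barrier for each member? What does each transition state look like? Where does each reaction end?

Start with the barrier. What follows is electronic energy at ωB97M-V/def2-TZVP on geometries from B3LYP-D3(BJ)/def2-SVP in the gas phase wherever nothing else is named, with each barrier counted from the reactant at its lowest located minimum. In the calculation, going from the cyclopropyl member to the ethyl member raises the barrier in electronic energy above the reactant at its lowest located minimum at ωB97M-V/def2-TZVP//B3LYP-D3(BJ)/def2-SVP in the gas phase by 4.7 kcal/mol, from 20.4 kcal/mol to 25.1 kcal/mol.

Now the saddle points, taken one member beside the other. Bond orders are Wiberg bond orders in the IAO basis, at B3LYP-D3(BJ)/def2-SVP. The bond to ask about is O9-C3, which ends on the atom bearing the varied group. How long is it at the transition state, and what share of its change in bond order has it made? For these two quantities, the two members are about the same in the O9-C3 distance and the share of its change in bond order that O9-C3 has made, all at the transition state.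

Where on the path does each saddle point stand? For this ring opening, the transition state is central in both members.

Then the far end of the path, the open chains with their carbonyl group at C4. Here the reaction energy in electronic energy between the reactant and the product, each at its lowest located minimum at ωB97M-V/def2-TZVP//B3LYP-D3(BJ)/def2-SVP in the gas phase for the cyclopropyl member, -26.4 kcal/mol, is lower than that for the ethyl member, -24.2 kcal/mol.

What do the barriers look like at the level that supplied the geometries? There, the barrier in electronic energy above the reactant at its lowest located minimum at B3LYP-D3(BJ)/def2-SVP in the gas phase for the cyclopropyl member, 17.5 kcal/mol, is lower than that for the ethyl member, 22.4 kcal/mol.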